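Question: in the step `C[CH3:9].C[C:6](C)(O)[CH:8]=O>>C[CH:6](C)O.C[CH2:9][CH:8]=O`, what changes at the named atoms, and what barrier does the step carry?

C6-H9 and C8-C9 have to form, and C9-H9 and C6-C8 have to break. Sorted by what happens to the bonds, this step stands with steps that start from two molecules, from a public data set, recomputed alike, in which likewise a carbon-carbon bond forms, a carbon-hydrogen bond forms, a carbon-carbon bond breaks and a carbon-hydrogen bond breaks. The sorting looks at the changing bonds and at which of them share an atom, at nothing beyond in the molecules; the members hold up to 10 non-hydrogen atoms.

The hydrogen donor is ethane, `C[CH3:9]`: two methyl carbons joined by a single bond, of which C9 is one, bearing H9 and two further hydrogens. The other molecule, `C[C:6](C)(O)[CH:8]=O`, is a hydroxy aldehyde. Its C6 is a quaternary centre bearing two methyl groups, a hydroxyl group and C8, and it holds no hydrogen as drawn. C8 is the carbon of the aldehyde group, with a double bond to oxygen, one hydrogen and its single bond to C6. Both molecules are neutral, and neither contains a ring. The products are new in two places: C6 now bears the former H9 where it bore C8, which makes `C[CH:6](C)O`, isopropanol, with a secondary alcohol carbon; C9 now bears C8 where it bore H9, which makes `C[CH2:9][CH:8]=O`, propanal, with C9 as the methylene carbon beside the aldehyde group. At the saddle point, C6, H9, C9 and C8 form a ring of four atoms.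

Barriers from the separated molecules, in electronic energy, in the gas phase, on geometries optimised at B3LYP-D3(BJ)/def2-SVP. Between B3LYP-D3(BJ)/def2-SVP and ωB97M-V/def2-TZVP this step's barrier moves by +5.4 kcal/mol: from 79.8 kcal/mol to 85.2 kcal/mol. Among the 86 steps of its class computed alike the median move is +5.7 kcal/mol; between +4.0 kcal/mol and +8.3 kcal/mol lie eight of ten: this step lies inside that span. Take the barrier at B3LYP-D3(BJ)/def2-SVP of a next step computed alike and add the median of its class; the barrier at ωB97M-V/def2-TZVP should lie within 2.6 kcal/mol of that: of the steps counted, eight of ten or more bear that out. For this step the sum of 79.8 kcal/mol and the median is 85.5 kcal/mol; the barrier at ωB97M-V/def2-TZVP is 85.2 kcal/mol, 0.3 kcal/mol away, within the allowance; without the median the distance is 5.4 kcal/mol. This step belongs to the 86 steps counted.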